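Take a look at the reaction as drawn, here in its allyl member: `C=CC[N:5]=[N+:7]=[N-:3].c1cc(C[C:2]#[CH:6])co1>>C=CC[n:5]1[n:7][n:3][c:2](Cc2ccoc2)[cH:6]1`. What sits on the reacting atoms? In the nitrogen chain, N5 carries the group that we are going to vary, N7 stands in the middle, and N3 is the bare end of the chain. As drawn, N7 bears a plus sign and N3 a minus sign, and the product is drawn without either sign. Now the other partner, the alkyne `[CH:6]#[C:2]Cc1ccoc1`. Its end carbon C6 carries a hydrogen, and C2 carries a methylene group. That methylene group leads to a furan ring, bonded at a ring carbon that has no bond to the ring oxygen. This alkyne stays unchanged in all four members you meet today.

Which bonds are new? There are two: N5-C6 and N3-C2. You can read the pairing straight from the labels: the nitrogen with the group bonds to the carbon with the hydrogen, and the bare nitrogen bonds to the carbon with the methylene group. These two new bonds close a ring of five atoms: N5, N7, N3, C2 and C6. In the allyl member that gives `C=CC[n:5]1[cH:6][c:2](Cc2ccoc2)[n:3][n:7]1`. C6 keeps its hydrogen, and the furan ring stands outside the new ring, linked to C2 through its methylene group.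

What differs from member to member? One thing: the group on N5. The four azides are `C=CC[N:5]=[N+:7]=[N-:3]` for allyl, `CC[N:5]=[N+:7]=[N-:3]` for ethyl, `C[N:5]=[N+:7]=[N-:3]` for methyl and `C=C[N:5]=[N+:7]=[N-:3]` for vinyl. Notice where that change sits. The group is bonded directly to N5, one of the four atoms that take up a new bond, and N7 lies between N5 and N3. Now count the carbons in each group: three in allyl, two in ethyl, one in methyl, two in vinyl.

How do you sort them? Look at the carbon bound to N5. In the allyl and ethyl members it is a methylene carbon, and in the methyl member it is the methyl carbon itself. In all three, that carbon has four single bonds. In the vinyl member it is a carbon of a double bond. The allyl group has a carbon-carbon double bond as well, but a methylene group stands between that double bond and N5.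

That leaves you with some open questions. How high is the barrier in each member? Does the reaction energy change from member to member along with it? And what do the reacting atoms look like at the transition state?

For everything below, energies are given in electronic energy at ωB97M-V/def2-TZVP//B3LYP-D3(BJ)/def2-SVP in the gas phase and a barrier is counted from the separated molecules, unless something else is named.

Begin with the two members that have a methylene carbon on N5. The barrier in electronic energy above the separated molecules at ωB97M-V/def2-TZVP//B3LYP-D3(BJ)/def2-SVP in the gas phase for the allyl member, 19.4 kcal/mol, and that for the ethyl member, 19.4 kcal/mol, are about the same. Now take the remaining pair, one with a methyl carbon on N5 and one with a double-bond carbon there. The barrier in electronic energy above the separated molecules at ωB97M-V/def2-TZVP//B3LYP-D3(BJ)/def2-SVP in the gas phase for the methyl member, 19.3 kcal/mol, is lower than that for the vinyl member, 20.4 kcal/mol. How wide is the spread over all four? The barriers span a range of 1.1 kcal/mol between the lowest and the highest value of the barrier in electronic energy above the separated molecules at ωB97M-V/def2-TZVP//B3LYP-D3(BJ)/def2-SVP in the gas phase in the series.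

Next quantity: what does the reaction energy do? The same ring closes each time, and the group on N5 comes along into the product. Read the four members in rising order of the reaction energy in electronic energy between the separate, relaxed molecules of the two sides at ωB97M-V/def2-TZVP//B3LYP-D3(BJ)/def2-SVP in the gas phase: the methyl member, -77.1 kcal/mol, and the ethyl member, -76.8 kcal/mol, and the allyl member, -76.5 kcal/mol, about the same; the vinyl member, -74.0 kcal/mol.

Now let us move to the transition state itself. By bond order is meant the Wiberg bond order in the IAO basis, by charge the IAO charge, at B3LYP-D3(BJ)/def2-SVP. Start with the atom at the bare end of the chain, the partner of C2. What charge does N3 carry there? In rising order of the charge on N3 at the transition state: the allyl member, -0.18 e, and the ethyl member, -0.18 e, and the methyl member, -0.18 e, about the same; the vinyl member, -0.15 e.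

And N5, the atom that bears the group? For the pair with a methylene carbon, the calculation shows -0.20 e on N5 at the transition state of the allyl member and -0.20 e on N5 at the transition state of the ethyl member. The other pair has -0.19 e on N5 at the transition state of the methyl member and -0.17 e on N5 at the transition state of the vinyl member.

Cross over now to the alkyne carbons, taking the two members with the different kinds of carbon on N5. There you find -0.20 e on C6 at the transition state of the methyl member and -0.04 e on C2. Beside them stand -0.19 e on C6 at the transition state of the vinyl member and -0.03 e on C2.

One question remains: how far have the two new bonds come? Look at the methyl azide again. N5-C6 has covered 22% of the way to its product bond order at the transition state of the methyl member, and N3-C2 has covered 21% of the way to its product bond order. Does one of the two bonds stand out there? In the calculation, at the transition state of the methyl member, N5-C6 and N3-C2 are about equally far along. Now turn to the azide with the double-bond carbon on N5. N5-C6 has covered 22% of the way to its product bond order at the transition state of the vinyl member, and N3-C2 has covered 23% of the way to its product bond order. Put the same question to it, and at the transition state of the vinyl member, N3-C2 and N5-C6 are about equally far along. Where, then, does the saddle point lie on the path across the series? The transition state is early in all four members.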